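The atoms and their bonds stay the same on both sides of this step, and I draw them once: `[O:8]=[C:5]([c:3]1c(O)cc2c(ccc(O)c2)[cH:4]1)[NH:6][c:2]1[cH:1]cccc1O`. No bond forms or breaks: this is a rotation around the bond from carbon to nitrogen in an N-aryl amide. I start at C5. It carries O8 and C3, and C3 belongs to a fused pair of benzene rings. That ring system has a hydroxy group on the atom beside C3, with C4 on the other side, and another hydroxy group on the far ring. N6 carries H6 and C2. C2 sits in a separate benzene ring, with a hydroxy group on the atom beside it and C1 on the other flank. OrbMol v2 (a neural network potential) produced energies and coordinates. Now I ask what the drawing leaves open. Which group holds the side of O8 at each end? Does N6 stay in one plane on the way up, or does it fold? How much does C5-N6 stretch? Do the ring groups stay still, or do they turn along? What does the step cost?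

I take the ends first. The side of O8 is held by C2 in the starting form and by H6 in the final form. In the starting form the dihedral angle O8-C5-N6-H6 is about 170°, at the top of the barrier 68°, in the final form about 10°. The dihedral angle O8-C5-N6-C2 moves from about -5° through -60° at the top of the barrier to about -160°. Next I follow the centre of the molecule. At the top of the barrier both groups on N6 lean toward O8, one on each face of the carbonyl plane. C5-N6 runs from 1.36 Å in the starting form to 1.44 Å at the top of the barrier and to 1.36 Å in the final form. The angle sum at N6 is 360° in the starting form, about 340° at the top of the barrier and 359° in the final form. Then I look outward to the rings. A turn about N6-C2 comes with the motion. The tilt about N6-C2, counted from flat, moves from about 5° through about 40° at the top of the barrier to about 35°. A turn about C5-C3 comes with the motion. At the top of the barrier the tilt about C5-C3, counted from flat, comes to about 0°; it is about 20° in the starting form and about 30° in the final form. C5-C3 is 1.49 Å in the starting form, 1.46 Å at the top of the barrier and 1.48 Å in the final form. The energies come last. Numbers mean gas-phase electronic energy, counted from the first minimum. The step costs a climb of 13.3 kcal/mol to the saddle point. The path began from a single initial conformer. I also write down a return barrier of 9.6 kcal/mol. Counted from the start, the final form is 3.7 kcal/mol higher. OrbMol v2 was fitted to ωB97M-V with def2-TZVPD. I add one limit to my notes. Just one of the two ways over the top was computed.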